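The question is how the azide `C=CC[N:4]=[N+:1]=[N-:3]` adds across the alkene `[CH2:5]=[C:9](C)CC`: which nitrogen bonds to which carbon, and what do the two orientations show at their transition states?

As drawn, N4 carries the allyl group, N1 stands in the middle of the nitrogen chain, and N3 is the terminal nitrogen, with no substituent on it. In the alkene, C9 carries a methyl and an ethyl group, and C5 is a methylene end with hydrogens alone. The azide has two different outer nitrogens and the alkene has two different carbons, so two orientations exist. The second double bond, the one inside the allyl group, takes part in neither of them.

The fork reads as follows. On the substituted carbon at terminal nitrogen path, `C=CC[N:4]=[N+:1]=[N-:3].CC[C:9](C)=[CH2:5]>>C=CC[N:4]1[N:1]=[N:3][C@:9](C)(CC)[CH2:5]1`, N3-C9 and N4-C5 form, and the product is `C=CCN1C[C@@](C)(CC)N=N1`. On the substituted carbon at substituted nitrogen path, `C=CC[N:4]=[N+:1]=[N-:3].CC[C:9](C)=[CH2:5]>>C=CC[N:4]1[N:1]=[N:3][CH2:5][C@:9]1(C)CC`, N4-C9 and N3-C5 form, and the product is `C=CC[N:4]1[N:1]=[N:3][CH2:5][C@:9]1(C)CC`. Going round the five-membered ring from N4, the atoms of the one product run N4, N1, N3, C9, C5, and those of the other run N4, N1, N3, C5, C9. In the second of these, the carbon bearing methyl and ethyl is bonded directly to the nitrogen bearing the allyl group. On both paths C5-C9 drops to a single bond, and N4-N1 drops to a single bond.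

At each transition state the reacting atoms form a ring of five atoms. Three questions are open. How far have the new bonds come at each saddle point? How high is each barrier, and does the calculation separate the two paths? How evenly do the two new bonds form on each path?

For the progress of the bonds, the bond orders are of Wiberg's kind, in the IAO basis, at B3LYP-D3(BJ)/def2-SVP. For the new bond at the methylene end, N4-C5 has made 33% of its change in bond order at the transition state of the substituted carbon at terminal nitrogen path, and for the new bond at the substituted carbon, N3-C9 has made 34% of its change in bond order. On the rival path the two nitrogens change partners: at the substituted carbon, N4-C9 has made 30% of its change in bond order at the transition state of the substituted carbon at substituted nitrogen path, and at the methylene end, N3-C5 has made 38% of its change in bond order.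

Now the barriers. What follows is electronic energy at ωB97M-V/def2-TZVP on geometries from B3LYP-D3(BJ)/def2-SVP in the gas phase wherever nothing else is named, with each barrier counted from the separated molecules. On that footing, the barrier in electronic energy above the separated molecules at ωB97M-V/def2-TZVP//B3LYP-D3(BJ)/def2-SVP in the gas phase on the substituted carbon at terminal nitrogen path, 21.8 kcal/mol, and that on the substituted carbon at substituted nitrogen path, 20.9 kcal/mol, are about the same. The gap itself comes out plainly: the barrier in electronic energy above the separated molecules at ωB97M-V/def2-TZVP//B3LYP-D3(BJ)/def2-SVP in the gas phase of the substituted carbon at substituted nitrogen path and that of the substituted carbon at terminal nitrogen path lie 0.9 kcal/mol apart, which counts as about the same. As the verdict on the two orientations, the substituted carbon at substituted nitrogen path and the substituted carbon at terminal nitrogen path lie too close to name a winner.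

What then sets the two saddle points apart? Where do they stand along their paths? The transition state is early in both paths, and the mean share of their change in bond order that the two forming bonds have made at the transition state of the substituted carbon at terminal nitrogen path, 34%, and that at the transition state of the substituted carbon at substituted nitrogen path, 34%, are about the same. And how evenly do the two new bonds form? The synchronicity at the transition state of the substituted carbon at terminal nitrogen path, 0.98, is larger than that at the transition state of the substituted carbon at substituted nitrogen path, 0.88.

What reaction energy does each ring product come to? The reaction energy in electronic energy between the separate, relaxed molecules of the two sides at ωB97M-V/def2-TZVP//B3LYP-D3(BJ)/def2-SVP in the gas phase on the substituted carbon at substituted nitrogen path, -31.3 kcal/mol, is higher than that on the substituted carbon at terminal nitrogen path, -32.4 kcal/mol.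

One further pair of barriers remains, from the method that supplied the geometries: the barrier in electronic energy above the separated molecules at B3LYP-D3(BJ)/def2-SVP in the gas phase on the substituted carbon at substituted nitrogen path, 13.8 kcal/mol, is lower than that on the substituted carbon at terminal nitrogen path, 14.9 kcal/mol.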